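`FC(F)(F)[C:6]#[N+:3][S-:8].COC[C:1](c1ncco1)=[O:4]`

In the reaction as drawn, a trifluoromethyl group sits on C6, while a methoxymethyl group and an oxazole ring sit on C1: `FC(F)(F)[C:6]#[N+:3][S-:8].COC[C:1](c1ncco1)=[O:4]>>COC[C@:1]1(c2ncco2)[S:8][N:3]=[C:6](C(F)(F)F)[O:4]1`. C6 belongs to the nitrile sulfide and is triply bonded to N3. S8 is bonded to N3 and carries a negative formal charge, N3 a positive one. C1 is the carbonyl carbon, doubly bonded to O4, and the oxazole ring is attached to it through the ring carbon that lies between the ring nitrogen and the ring oxygen.

The step drawn here, read from left to right, is a 1,3-dipolar cycloaddition of a nitrile sulfide to a carbonyl group. Two bonds form, C6-O4 and S8-C1. O4-C1 drops to a single bond, and C6-N3, triple on the left, is drawn double on the right. The product as drawn holds a five-membered ring.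

The saddle point of this step and the minima on both sides were optimised at B3LYP-D3(BJ)/def2-SVP, and every other level in this discussion is a single point on those geometries. Two questions are open. How high does the saddle point stand at the level of its own geometry, and from which starting point? And what does each further level give for the same saddle point?

Unless something else is named, an energy here is an electronic energy at B3LYP-D3(BJ)/def2-SVP in the gas phase, and a barrier is counted from the separated molecules. For the step as drawn, the calculation finds a 1.1 kcal/mol barrier in electronic energy above the separated molecules at B3LYP-D3(BJ)/def2-SVP in the gas phase. The partners also form a complex, which offers a second starting point, and from there the computed figure is an 8.8 kcal/mol barrier in electronic energy above the complex of the two partners at B3LYP-D3(BJ)/def2-SVP in the gas phase. Counted from the complex of the two partners the barrier in electronic energy at B3LYP-D3(BJ)/def2-SVP in the gas phase is 7.7 kcal/mol higher than counted from the separated molecules. The depth of the complex is no sharp number here: in a double-zeta basis close partners borrow each other's basis functions, and that lowers both the complex and the transition state by a few kcal/mol against the separated molecules. The product side of the same set of geometries carries a -36.8 kcal/mol reaction energy in electronic energy between the separate, relaxed molecules of the two sides at B3LYP-D3(BJ)/def2-SVP in the gas phase.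

Now the single points, taken one level at a time. What does B3LYP-D3(BJ)/def2-TZVP make of this saddle point? The single point there yields a 5.2 kcal/mol barrier in electronic energy above the separated molecules at B3LYP-D3(BJ)/def2-TZVP//B3LYP-D3(BJ)/def2-SVP in the gas phase. For the two sides of the step it yields a -33.2 kcal/mol reaction energy in electronic energy between the separate, relaxed molecules of the two sides at B3LYP-D3(BJ)/def2-TZVP//B3LYP-D3(BJ)/def2-SVP in the gas phase. Set against B3LYP-D3(BJ)/def2-SVP, B3LYP-D3(BJ)/def2-TZVP//B3LYP-D3(BJ)/def2-SVP raises the barrier, counted from the separated molecules, by 4.1 kcal/mol, both in electronic energy in the gas phase.

The remaining level is B3LYP/6-31G(d), applied to the very same structures. What stands there for the saddle point and for the two sides? The saddle point comes out with a 10.9 kcal/mol barrier in electronic energy above the separated molecules at B3LYP/6-31G(d)//B3LYP-D3(BJ)/def2-SVP in the gas phase. The two sides of the step come out with a -28.8 kcal/mol reaction energy in electronic energy between the separate, relaxed molecules of the two sides at B3LYP/6-31G(d)//B3LYP-D3(BJ)/def2-SVP in the gas phase. Set against B3LYP-D3(BJ)/def2-SVP, B3LYP/6-31G(d)//B3LYP-D3(BJ)/def2-SVP raises the barrier, counted from the separated molecules, by 9.8 kcal/mol, both in electronic energy in the gas phase. Outside that comparison, ωB97M-V/def2-TZVP, which benchmarks usually find more accurate, gives this step a reaction energy of -46.4 kcal/mol on the same geometries. ωB97M-V/def2-TZVP also gives this step a barrier of 4.6 kcal/mol above the separated molecules, though there it is not clearly the better level.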